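Note to self on calibration. What the forecaster could see: the two reactants, `[O:8]=[CH2:3]` and `CC(N)[C:9](N)([OH:7])[CH2:2]C`, the two products, `C[CH2:2][CH2:3][OH:8]` and `CC(N)[C:9](N)=[O:7]`, and the list of bonds that change. What it could not see: any number of the calculation.

The drawn structures first. C3-C2 forms and O8-H7 forms. C9-C2 breaks and O7-H7 breaks. C9-O7 rises to a double bond, and C3-O8 drops to a single bond. The reacting atoms C9, O7, H7, O8, C3 and C2 form a ring of six atoms at the transition state. C2 is the methylene carbon of an ethyl group. C9 carries an amino group and the hydroxyl group with H7.

Now the reasoning toward the guesses. The forecaster reasoned that C2 is a saturated alkyl carbon with no pi system to assist its transfer. It expected C2 to take on a nearly five-coordinate, carbanion-like arrangement, which should be costly in energy. The forecaster thought that the amino group on C9 would help release the ethyl group, and that the small aldehyde should be a good electrophile. Weighing these, the forecaster expected the barrier to be high all the same. For alkyl transfers of this kind it expected both carbon-carbon distances to stay long, and it guessed the forming C3-C2 distance on those grounds. The forecaster pictured O8 becoming alkoxide-like and pulling on H7 only as electron density is pushed onto the aldehyde. It therefore expected H7 to be stretched moderately and to sit somewhat closer to O7. The forecaster expected the reaction to release energy, since an amide and a new carbon-carbon sigma bond would be bought with the aldehyde pi bond, but that tally is mistaken, as the C9-C2 sigma bond is also lost. From that release, the long forming bond and the little-moved proton, the forecaster concluded that the transition state would be early.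

The saddle point and the energies are the RGD1 data set's: electronic energies at B3LYP-D3/TZVP in the gas phase, each side as the set optimised it, each molecule on its own. The set assigned the saddle point to this reaction with a trained classifier and reports no path followed from it at a DFT level. Bond orders (Wiberg, IAO basis) and IAO charges are ours, at B3LYP-D3(BJ)/def2-SVP on the set's geometries.

Geometry of the carbon transfer comes next in these notes. The optimised saddle point has C3-C2 at 2.35 Å at the transition state. On that distance: the forecast of 2.20 Å for C3-C2 came out 0.15 Å too short, which counts as a hit. The bond that breaks at the same carbon shows up as C9-C2 at 2.40 Å, with a bond order of 0.35 for C9-C2.

Then the proton. In the computed structure I find O7-H7 at 1.01 Å and O8-H7 at 1.60 Å. The forecast of 1.15 Å for O7-H7 came out 0.14 Å too long, which counts as a hit. In bond orders, the bond order of C9-C2 at the transition state, 0.35, is smaller than that of O7-H7, 0.69.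

How far has each bond come? For the two carbon-carbon bonds: C9-C2 stands at 63% of its change in bond order at the transition state, and C3-C2 stands at 32% of its change in bond order. For the two bonds to H7: O7-H7 stands at 17% of its change in bond order, and O8-H7 stands at 19% of its change in bond order. Worth writing down as a pair: at the transition state, C9-C2 is further along than C3-C2. Over the whole set, the four forming and breaking bonds have made 33% of their change in bond order on average at the transition state. As to where the saddle point lies, the blind forecast that the transition state would be early holds: the saddle point is early.

The two carbon-oxygen bonds have a bond order of 1.19 for C9-O7 at the transition state and a bond order of 1.59 for C3-O8.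

Energies to finish. Between the two sides the calculation gives a -23.6 kcal/mol reaction energy. The way back has a reverse barrier of 78.2 kcal/mol above the separate products. In the forward direction the data set has a barrier above the separate reactants that comes to 54.6 kcal/mol. For my calibration column: the blind forecast of 50.0 kcal/mol for the barrier came out 4.6 kcal/mol too low.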